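Look at the drawing first: `C[CH:8]=[N+:2]=[N-:3].Fc1cc(F)cc(C[C:5]#[CH:9])c1>>C[C@@H:8]1[N:2]=[N:3][CH:9]=[C:5]1Cc1cc(F)cc(F)c1`. On the left stand two small molecules. The diazo compound `C[CH:8]=[N+:2]=[N-:3]` carries a methyl group and a hydrogen on its carbon C8, and its chain runs C8, N2, N3. The alkyne `[CH:9]#[C:5]Cc1cc(F)cc(F)c1` has a plain hydrogen on its end carbon C9, while the inner alkyne carbon C5 carries a methylene, and on that methylene sits the 3,5-difluorophenyl ring. On the right, C8-C5 and N3-C9 are new bonds, and C8, N2, N3, C9 and C5 make a ring of five atoms with a nitrogen-nitrogen double bond and a carbon-carbon double bond in it.

The second reaction keeps all of that and changes one thing. Its alkyne is `[CH:9]#[C:5]CC(=O)N(C)C`: the same methylene on C5 carries the dimethylcarbamoyl group in place of the aryl ring. The change therefore sits one atom away from a reacting carbon, behind a saturated methylene. C8, N2, N3 and C9 carry the same groups in both reactions.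

Looking at these drawings alone, the forecaster reasoned that the group could act on the triple bond only through induction and weak contacts. It thought both groups would be of comparable inductive strength behind the methylene. The forecaster judged that the electronic effects would nearly cancel and that the contacts would be small and opposite in sign. The forecaster expected the two barriers to be about the same, with a slight edge to the difluorophenyl member from dispersion.

Here the level is ωB97M-V/def2-TZVP//B3LYP-D3(BJ)/def2-SVP in the gas phase, energies are told in electronic energy and a barrier is measured from the separated molecules, save where something else is named. The blind forecast that the two barriers would come out about the same does not hold: the barrier in electronic energy above the separated molecules at ωB97M-V/def2-TZVP//B3LYP-D3(BJ)/def2-SVP in the gas phase for the dimethylcarbamoyl member, 12.0 kcal/mol, is lower than that for the 3,5-difluorophenyl member, 13.9 kcal/mol. As for the spacing between them, the blind forecast of 0.6 kcal/mol for the gap between the two barriers in electronic energy above the separated molecules at ωB97M-V/def2-TZVP//B3LYP-D3(BJ)/def2-SVP in the gas phase came out 1.3 kcal/mol too small. Read across the pair, the barrier in electronic energy above the separated molecules at ωB97M-V/def2-TZVP//B3LYP-D3(BJ)/def2-SVP in the gas phase of the 3,5-difluorophenyl member lies 1.9 kcal/mol above that of the dimethylcarbamoyl member.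

Now the transition states, taken one bond at a time. Bond orders are Wiberg bond orders in the IAO basis, at B3LYP-D3(BJ)/def2-SVP. The methylene that carries the changed group stands on C5. The bond to ask about is C8-C5, and then N3-C9 at the end of the alkyne that carries a hydrogen. With those two comes the evenness of their progress. For both bonds and the balance between them, the two members are about the same in the mean share of their change in bond order that the two forming bonds have made, the share of its change in bond order that C8-C5 has made, the share of its change in bond order that N3-C9 has made and the synchronicity, all at the transition state. As for position along the path, the transition state is early in both members.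

Each path ends in a ring of five atoms, `C[C@@H]1N=NC=C1Cc1cc(F)cc(F)c1` for the 3,5-difluorophenyl member and `C[C@@H]1N=NC=C1CC(=O)N(C)C` for the dimethylcarbamoyl member. At that end of the step, the reaction energy in electronic energy between the separate, relaxed molecules of the two sides at ωB97M-V/def2-TZVP//B3LYP-D3(BJ)/def2-SVP in the gas phase for the 3,5-difluorophenyl member, -59.1 kcal/mol, is higher than that for the dimethylcarbamoyl member, -60.2 kcal/mol. Beside the barriers above stands a second pair, and the barrier in electronic energy above the separated molecules at B3LYP-D3(BJ)/def2-SVP in the gas phase for the 3,5-difluorophenyl member, 10.6 kcal/mol, is higher than that for the dimethylcarbamoyl member, 8.0 kcal/mol.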